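Let us start from the drawing. Partner A is `[CH2:4]=[CH:2][CH:6]=[CH2:7]`, which bears C2, C4, C6 and C7, and partner B is `[CH2:1]=[CH:3][N+](=O)[O-]`, which bears C1 and C3. Partner A is a chain of four carbons with a methylene group at each end, C4 and C7, and nothing but hydrogen on any of them. Partner B is a two-carbon alkene: C1 is a bare methylene end, and C3 bears the nitro group. In the product `O=[N+]([O-])[C@H:3]1[CH2:7][CH:6]=[CH:2][CH2:4][CH2:1]1` the six labelled carbons make up a ring. Two bonds must form, C4-C1 and C7-C3. C2-C6 rises to a double bond. C4-C2 drops to a single bond, C6-C7 drops to a single bond, and C1-C3 drops to a single bond. The reacting atoms form a ring of six atoms at the saddle point, and the approach we follow is the endo one.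

What would one say from the structures alone? The forecaster reasoned that the nitro group polarises the alkene of partner B, and that C1 should be the electrophilic end. It reasoned that the two ends of partner A should be equivalent, so that any asymmetry would come from partner B alone. The bond to C1 was therefore expected to be the shorter one at the saddle point, and the bond to C3 was expected to be the longer one. The forecaster thought the nitro group should bring the frontier orbitals of the two partners close in energy, and it expected a lowered barrier from that.

Now we look at the geometry of the saddle point, where C4-C1 at the transition state, 2.13 Å, is shorter than C7-C3, 2.43 Å. On the bond to the methylene end, the blind forecast of 2.12 Å for C4-C1 at the transition state is 0.01 Å shorter than the calculated value and counts as a hit. The forecast of 2.62 Å for C7-C3 is 0.19 Å longer than the calculated value.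

How far has each bond come? A word on conventions: the charges are IAO charges and the bond orders are of Wiberg's kind, in the IAO basis, at B3LYP-D3(BJ)/def2-SVP. By that count C4-C1 has made 40% of its change in bond order at the transition state, and C7-C3 has made 24% of its change in bond order. As for which of the two has gone further, the blind forecast that C4-C1 would be further along than C7-C3 at the transition state holds: at the transition state, C4-C1 is further along than C7-C3.

Which way do the electrons go? At the saddle point partner A has given up 0.15 e of charge at the transition state.

That leaves the height of the climb. For the energies, what follows is electronic energy at ωB97M-V/def2-TZVP on geometries from B3LYP-D3(BJ)/def2-SVP in the gas phase wherever nothing else is named, with each barrier counted from the separated molecules. We arrive at a barrier of 15.1 kcal/mol in electronic energy above the separated molecules at ωB97M-V/def2-TZVP//B3LYP-D3(BJ)/def2-SVP in the gas phase. Concerning that height, the blind forecast of 14.0 kcal/mol for the barrier in electronic energy above the separated molecules at ωB97M-V/def2-TZVP//B3LYP-D3(BJ)/def2-SVP in the gas phase lies 1.1 kcal/mol under the calculated value and counts as a hit.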